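`C/[CH:5]=[CH:8]\C.[NH2:9][C:7]#[CH:2]`

Notes to self on the ene-type step. Six atoms make up the ring at the saddle point: H9, C5, C8, C2, C7 and N9. Everything that changes, changes inside that ring.

The starting molecules are the alkene `C/[CH:5]=[CH:8]\C` and the aminoalkyne `[NH2:9][C:7]#[CH:2]`; the product is `C[CH2:5][CH:8](C)[CH:2]=[C:7]=[NH:9]`. Reading the drawn structures: C8-C2 forms, which joins the two molecules. C5-H9 forms while N9-H9 breaks, so H9 moves from nitrogen to carbon. C8-C5 drops to a single bond. C7-C2, drawn triple in the alkyne, is drawn double in the product. N9-C7 rises to a double bond. The product therefore carries two double bonds that share C7.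

The saddle point and the minima on both sides were optimised at B3LYP-D3(BJ)/def2-SVP in the gas phase; every other level is a single point on those structures.

Questions to keep open while reading on. How high is the barrier at the level of the geometries? How much does the number move when the level changes, and which way? What does the dispersion term do?

Convention for the energies: what follows is electronic energy at B3LYP-D3(BJ)/def2-SVP in the gas phase wherever nothing else is named, with each barrier counted from the separated molecules.

Shifts come ahead of absolute values. Dispersion term: at B3LYP-D3(BJ)/def2-SVP, in electronic energy, the D3(BJ) dispersion term lowers the barrier, counted from the separated molecules, by 6.7 kcal/mol. Next level in line: going from B3LYP-D3(BJ)/def2-SVP to M06-2X/def2-TZVP//B3LYP-D3(BJ)/def2-SVP, in electronic energy in the gas phase, raises the barrier, counted from the separated molecules, by 8.1 kcal/mol. And the remaining one: going from B3LYP-D3(BJ)/def2-SVP to ωB97M-V/def2-TZVP//B3LYP-D3(BJ)/def2-SVP, in electronic energy in the gas phase, raises the barrier, counted from the separated molecules, by 8.2 kcal/mol.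

Now the barriers themselves, for this one saddle point: the barrier in electronic energy above the separated molecules in the gas phase, always with the saddle point and the minima on both sides as optimised at B3LYP-D3(BJ)/def2-SVP, comes to 21.4 kcal/mol at B3LYP-D3(BJ)/def2-SVP, 28.0 kcal/mol at B3LYP/def2-SVP, 29.5 kcal/mol at M06-2X/def2-TZVP and 29.6 kcal/mol at ωB97M-V/def2-TZVP.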